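`[H]/N=[C:5](/[O:1][CH:4]=O)[O:3][CH3:9]>>[O:3]=[CH2:9].N=[C:5]=[O:1].O=[CH2:4]`

Four bonds form or break here: C4-H9 forms, while C9-H9, C5-O3 and C4-O1 break. As drawn, the reactant is a carbon with a double bond to nitrogen that carries a methoxy group and a formyloxy group. It falls apart into two molecules of formaldehyde and one of isocyanic acid, and the reacting atoms close a ring of six atoms at the transition state. In the calculation, at the product end of the path the product molecules lie side by side in one complex.

The IAO charges on the named atoms, at B3LYP-D3(BJ)/def2-SVP, in e, each at the reactant end of the path, at the transition state and at the product end: H9 0.14, 0.08, 0.11; C9 -0.19, 0.04, 0.17; O3 -0.33, -0.38, -0.35; C5 0.50, 0.50, 0.50; O1 -0.34, -0.45, -0.39; C4 0.41, 0.28, 0.16.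

C4 is the formyl carbon of the formyloxy group and O1 is the oxygen that ties it to the imine carbon; among the named atoms C4 and O1 have become more negative on the way to the transition state, by 0.13 e and 0.11 e, more than any other. C9 is the methyl carbon of the methoxy group, bonded to O3 and to the hydrogen H9 that leaves it, and the largest shift toward positive charge among the named atoms on the way to the transition state is C9's: 0.23 e.

Bond by bond, the Wiberg order (IAO basis, at B3LYP-D3(BJ)/def2-SVP) at the reactant end of the path, the transition state, the product end: C4-H9 0.00, 0.52, 0.91; C9-H9 0.95, 0.40, 0.00; C5-O3 1.07, 0.51, 0.00; C4-O1 1.05, 0.31, 0.01; C9-O3 0.93, 1.37, 1.94; C5-O1 0.91, 1.46, 1.84.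

C4-O1 is the link between the formyl group and its ester oxygen, and C5-O3 holds the methoxy oxygen to the central carbon; among the bonds that form or break the one furthest along at the transition state is C4-O1, which breaks, at 72% of its change in bond order; the one least far along is C5-O3, which breaks, at 53%. The synchronicity at the transition state is 0.93: it is counted only over the bonds that form or break (C4-H9, C9-H9, C5-O3 and C4-O1), not over those that only change their order, and 1 would mean that all of them have gone through the same share of their change in bond order. Added up over the changing bonds that end at one atom, the Wiberg orders at the reactant end of the path, at the transition state and at the product end come to: C4 (C4-H9 and C4-O1): 1.05, 0.83, 0.92, at the transition state neither lowest nor highest by as much as 0.10; O1 (C4-O1 and C5-O1): 1.96, 1.77, 1.85, at the transition state neither lowest nor highest by as much as 0.10; C9 (C9-H9 and C9-O3): 1.88, 1.77, 1.94, lowest at the transition state.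

For the passage of H9 from the methyl group to the formyl carbon, with the two carbon-oxygen bonds at the central unit opening in the same step, the computed result is a 71.6 kcal/mol barrier in electronic energy above the minimum at the reactant end of the path at ωB97M-V/def2-TZVP//B3LYP-D3(BJ)/def2-SVP in the gas phase.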